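Student: Which bonds change when this enone becomes its dienol, and how high is the barrier?

Tutor: Start with the groups around the reacting atoms, as the drawing gives them: `COC(=O)c1ccc([C:4](/[CH:6]=[CH:8]\[CH3:2])=[O:3])cc1>>COC(=O)c1ccc(/[C:4](=[CH:6]/[CH:8]=[CH2:2])[OH:3])cc1`. As drawn, from left to right, this step is a [1,5] sigmatropic shift of hydrogen from a methyl group, cis to the carbonyl group, to the oxygen of an enone or enal, giving a dienol. Let us take the reactant from its carbonyl end, one atom at a time. C4 carries O3 by a double bond, and its two other neighbours are C6 and a benzene ring. That ring bears a methyl ester group in the position opposite C4. C6 and C8 share a carbon-carbon double bond, and each of these two atoms bears one hydrogen. C8 also carries C2, the methyl carbon, and H2 is one of the three hydrogens on C2. O3 bears no hydrogen in the reactant. The reacting heavy atoms therefore make up one open chain as drawn, running C2, C8, C6, C4, O3, with H2 on the C2 end.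

Now read the changes along that chain. H2-C2 breaks, and H2-O3 forms. Between those two ends, C2-C8 rises to a double bond, C8-C6 drops to a single bond, C6-C4 rises to a double bond, and C4-O3 drops to a single bond. New in the product are a hydroxyl group on C4, where O3 now bears the former H2, and a terminal methylene group, where C2 now bears two hydrogens.

Both barriers count from the reactant at its lowest located minimum, at B3LYP-D3(BJ)/def2-SVP in the gas phase, with geometries and harmonic frequencies of that level; in this class one molecule passes through the saddle point. No vibration is ever at rest; what all of them keep at absolute zero is the zero-point energy, and its change enters the barrier. With zero-point energy the barrier of this step reads 24.3 kcal/mol, in electronic energy 27.1 kcal/mol: they differ by the correction, -2.8 kcal/mol. A median correction of -2.6 kcal/mol comes from 225 counted steps of the class; the range -2.8 kcal/mol to -2.5 kcal/mol covers four of five; the step told here lies at the lower end of that range. An estimate for a further step of the class: its electronic barrier with 2.6 kcal/mol taken off, give or take 0.2 kcal/mol; at least four counted steps in five bear that out. Applied here the rule yields 24.5 kcal/mol, the calculation 24.3 kcal/mol; that leaves 0.2 kcal/mol, which is inside the margin.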